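Two bonds have to be made in `COC(=O)[C:9]#[N+:6][N-:1]C.c1csc([C:5]#[CH:7])c1>>COC(=O)[c:9]1[n:6][n:1](C)[c:5](-c2cccs2)[cH:7]1`: C9-C7 and N1-C5, and the drawing shows no bond broken. The step drawn here, read from left to right, is a 1,3-dipolar cycloaddition of a nitrile imine to an alkyne. C9 carries the ester group, N1 the methyl group and C5 the thiophene ring. With the new bonds in place, C9, N6, N1, C5 and C7 stand in a ring of five atoms.

What has to be known before anyone speaks of how hard this step is? How high does the saddle point stand over the two molecules, and in which kind of energy is that height counted? Does one number answer, or several?

A height needs a convention: here the level is ωB97M-V/def2-TZVP//B3LYP-D3(BJ)/def2-SVP in the gas phase, energies are told in electronic energy and a barrier is measured from the separated molecules, save where something else is named. Counted so, the calculation finds a 7.5 kcal/mol barrier above the separated molecules, in electronic energy at ωB97M-V/def2-TZVP//B3LYP-D3(BJ)/def2-SVP in the gas phase.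

Is the bare electronic figure the one to quote? The zero-point energy of the vibrations is the first thing to ask about. That correction yields a 7.9 kcal/mol barrier above the separated molecules, in electronic energy with zero-point energy at ωB97M-V/def2-TZVP//B3LYP-D3(BJ)/def2-SVP in the gas phase. And enthalpy? The computed saddle point has a 7.8 kcal/mol barrier above the separated molecules, in enthalpy at ωB97M-V/def2-TZVP//B3LYP-D3(BJ)/def2-SVP in the gas phase. At B3LYP-D3(BJ)/def2-SVP in the gas phase, enthalpy in place of electronic energy moves the barrier, counted from the separated molecules, by 0.3 kcal/mol: the two values count as about the same.

What, then, is the free energy of activation? It is the reversible work that carries the reactants to the saddle point at fixed temperature and pressure, and it is the quantity that enters a rate equation. The saddle point now carries a 20.4 kcal/mol barrier above the separated molecules, in free energy (harmonic, 1 atm) at ωB97M-V/def2-TZVP//B3LYP-D3(BJ)/def2-SVP in the gas phase. At B3LYP-D3(BJ)/def2-SVP in the gas phase, free energy (harmonic, 1 atm) in place of electronic energy raises the barrier, counted from the separated molecules, by 12.9 kcal/mol.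

Two choices remain inside the free energy. How are the low modes treated? Treating them after Grimme brings a 21.5 kcal/mol barrier above the separated molecules, in free energy (low modes after Grimme, 1 atm) at ωB97M-V/def2-TZVP//B3LYP-D3(BJ)/def2-SVP in the gas phase. Which standard state applies? The harmonic treatment at the other standard state has an 18.5 kcal/mol barrier above the separated molecules, in free energy (harmonic, 1 M) at ωB97M-V/def2-TZVP//B3LYP-D3(BJ)/def2-SVP in the gas phase. The Grimme treatment at that standard state has a 19.6 kcal/mol barrier above the separated molecules, in free energy (low modes after Grimme, 1 M) at ωB97M-V/def2-TZVP//B3LYP-D3(BJ)/def2-SVP in the gas phase.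

Where does the step lead? The step shows a reaction energy that comes to -105.6 kcal/mol between the minima at the two ends of the path, in electronic energy at B3LYP-D3(BJ)/def2-SVP in the gas phase. The path ends with a reaction energy that comes to -110.9 kcal/mol between the minima at the two ends of the path, in electronic energy at ωB97M-V/def2-TZVP//B3LYP-D3(BJ)/def2-SVP in the gas phase.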